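`C[N@H+:3](C1CCC1)[BH3-:9].[CH2:6]=[O:8]`

Bonds to make: H3-O8 and H9-C6. Bonds to break: H3-N3 and B9-H9. The step as drawn: `C[N@H+:3](C1CCC1)[BH3-:9].[CH2:6]=[O:8]>>C[N:3](C1CCC1)[BH2:9].[CH3:6][OH:8]`.

The step drawn here, read from left to right, is a transfer of two hydrogens from an amine borane to a carbonyl group.

Now the structures. On the left, N3 carries a methyl group, a cyclobutyl ring, H3 and B9. The ring has four carbons. B9 carries H9 and two further hydrogens. N3 has a formal plus charge and B9 a formal minus charge. The partner is `[CH2:6]=[O:8]`, with C6 double-bonded to O8. H9 has to travel from B9 to C6. H3 has to travel from N3 to O8. So C6-O8 drops to a single bond, and this partner ends as `[CH3:6][OH:8]`. The other product is `[BH2:9][N:3](C)C1CCC1`, in which N3 is still bonded to B9 and each of the two atoms has lost one hydrogen. The ring and the methyl group are drawn alike on both sides. Both hydrogens leave neighbouring atoms, N3 and B9, and both arrive on neighbouring atoms, O8 and C6. I keep that in view.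

Two things are open for me: where the transition state lies on the path, and whether the bonds change together or one after the other.

I fix my conventions. Unless something else is named, barriers are counted from the complex of the two partners and given in electronic energy, in the gas phase, at B3LYP-D3(BJ)/def2-SVP. The bond orders are of Wiberg's kind, in the IAO basis and the charges are IAO charges.

I start with H3 and H9 and the four bonds they touch. 25% into the stretch of the path in which the bonds change, the electronic energy at B3LYP-D3(BJ)/def2-SVP in the gas phase stands at 5.8 kcal/mol above the complex of the two partners; H3-O8 is 1.60 Å long (bond order 0.13), H9-C6 is 1.74 Å long (0.17), H3-N3 is 1.05 Å long (0.76), B9-H9 is 1.26 Å long (0.78).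

Where does the transition state lie? 46% of the stretch of the path in which the bonds change lies before the transition state.

How high is it? In the calculation I find a barrier that comes to 8.0 kcal/mol in electronic energy above the complex of the two partners at B3LYP-D3(BJ)/def2-SVP in the gas phase. Right beside it stands a barrier that comes to 12.4 kcal/mol in electronic energy above the complex of the two partners at ωB97M-V/def2-TZVP//B3LYP-D3(BJ)/def2-SVP in the gas phase.

How far have the four forming and breaking bonds come there? Early or late is judged here by the bond orders: on average the four forming and breaking bonds have come 38% of their way at the transition state (early under 40%, late over 60%), which makes it early; the place on the way, in per cent of the stretch, is a second measure.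

Now H3. Do H3-O8 and H3-N3 change together, or one after the other? Along the path H3-O8 and H3-N3 change together.

Now H9. How do B9-H9 and H9-C6 stand at the transition state? At the transition state, B9-H9 and H9-C6 are about equally far along.

I go on past the transition state and read the same four bonds again: H3-O8, H9-C6, H3-N3 and B9-H9. 75% into the stretch of the path in which the bonds change, the electronic energy at B3LYP-D3(BJ)/def2-SVP in the gas phase stands at 7.5 kcal/mol below the complex of the two partners; H3-O8 is 0.98 Å long (bond order 0.75), H9-C6 is 1.12 Å long (0.84), H3-N3 is 1.66 Å long (0.12), B9-H9 is 1.74 Å long (0.12).

The path goes on beyond the point at 75% of that stretch: the energy there is still 11.7 kcal/mol above the minimum at the product end of the path. The calculation gives a reaction energy of -19.2 kcal/mol in electronic energy between the minima at the two ends of the path at B3LYP-D3(BJ)/def2-SVP in the gas phase.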